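`O=[N+]([O-])/[CH:4]=[CH:6]/[CH:1]=[CH2:2].C[C:7](C)=[CH:9]C(=O)C(F)(F)F`

The ring of reacting atoms at the saddle point of this step has six members, C2, C1, C6, C4, C9 and C7, and the step as drawn is `O=[N+]([O-])/[CH:4]=[CH:6]/[CH:1]=[CH2:2].C[C:7](C)=[CH:9]C(=O)C(F)(F)F>>C[C:7]1(C)[CH2:2][CH:1]=[CH:6][C@@H:4]([N+](=O)[O-])[C@H:9]1C(=O)C(F)(F)F`. As drawn, from left to right, this step is a Diels-Alder reaction. In the first reactant, a chain of four carbons carries a nitro group on C4 and ends in a methylene group at C2. In the second reactant, C7 bears two methyl groups and C9 bears the trifluoroacetyl group. Two bonds form, C2-C7 and C4-C9. C1-C6 rises to a double bond, while C2-C1, C6-C4 and C7-C9 each drop to a single bond. The product is a six-membered carbocycle that keeps the nitro group on C4, the trifluoroacetyl group on C9 and both methyl groups on C7.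

The saddle point, endo with the trifluoroacetyl group as reference group and s-cis, was optimised at B3LYP-D3(BJ)/def2-SVP in the gas phase, as were the minima on both sides. Every other level in this discussion is a single point on those structures. How high is the barrier at each level? What reaction energy does each level give? How far does each single point stand from the level of the geometry?

Unless something else is named, an energy here is an electronic energy at B3LYP-D3(BJ)/def2-SVP in the gas phase and a barrier is counted from the separated molecules. For this saddle point, the level of the geometry gives a 14.8 kcal/mol barrier in electronic energy above the separated molecules at B3LYP-D3(BJ)/def2-SVP in the gas phase. The first single point yields a 28.9 kcal/mol barrier in electronic energy above the separated molecules at B3LYP/6-31G(d)//B3LYP-D3(BJ)/def2-SVP in the gas phase. Next comes a 13.4 kcal/mol barrier in electronic energy above the separated molecules at PBE0-D3(BJ)/def2-SVP//B3LYP-D3(BJ)/def2-SVP in the gas phase. The last single point yields a 21.7 kcal/mol barrier in electronic energy above the separated molecules at ωB97M-V/def2-TZVP//B3LYP-D3(BJ)/def2-SVP in the gas phase.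

Now the two sides of the step, the separated reactants and the product `CC1(C)CC=C[C@@H]([N+](=O)[O-])[C@H]1C(=O)C(F)(F)F`. The level of the geometry gives a reaction energy that comes to -37.6 kcal/mol in electronic energy between the separate, relaxed molecules of the two sides at B3LYP-D3(BJ)/def2-SVP in the gas phase. The first single point yields a reaction energy that comes to -22.4 kcal/mol in electronic energy between the separate, relaxed molecules of the two sides at B3LYP/6-31G(d)//B3LYP-D3(BJ)/def2-SVP in the gas phase. Next comes a reaction energy that comes to -47.2 kcal/mol in electronic energy between the separate, relaxed molecules of the two sides at PBE0-D3(BJ)/def2-SVP//B3LYP-D3(BJ)/def2-SVP in the gas phase. The last single point yields a reaction energy that comes to -40.5 kcal/mol in electronic energy between the separate, relaxed molecules of the two sides at ωB97M-V/def2-TZVP//B3LYP-D3(BJ)/def2-SVP in the gas phase.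

The barriers can now be set against the level at which the saddle point was located. With B3LYP-D3(BJ)/def2-SVP as the reference, B3LYP/6-31G(d)//B3LYP-D3(BJ)/def2-SVP gives a barrier, counted from the separated molecules, that is 14.1 kcal/mol higher, in electronic energy in the gas phase. For the next level, with B3LYP-D3(BJ)/def2-SVP as the reference, PBE0-D3(BJ)/def2-SVP//B3LYP-D3(BJ)/def2-SVP gives a barrier, counted from the separated molecules, that is 1.4 kcal/mol lower, in electronic energy in the gas phase. For the last of the three, with B3LYP-D3(BJ)/def2-SVP as the reference, ωB97M-V/def2-TZVP//B3LYP-D3(BJ)/def2-SVP gives a barrier, counted from the separated molecules, that is 6.9 kcal/mol higher, in electronic energy in the gas phase.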